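Step notes, starting from the drawing: `CC(C)[N:9]=[N+:4]=[N-:6].CCO[C:1](C)=[CH2:2]>>CCO[C@:1]1(C)[N:9](C(C)C)[N:4]=[N:6][CH2:2]1`. On the azide, the isopropyl group sits on N9 at one end of the chain of nitrogens, and N6 at the other end carries no substituent. On the alkene, C1 carries an ethoxy group and a methyl group, while C2 is a bare methylene end. Two bonds form, N9-C1 and N6-C2, and the product ring holds five atoms: C1, N9, N4, N6 and C2. N9-N4 drops to a single bond, and so does C1-C2. The product keeps a double bond between N4 and N6.

The step drawn here, read from left to right, is a 1,3-dipolar cycloaddition of an azide to an alkene.

The forecaster reasoned that the ethoxy group on C1 would raise the alkene's high-lying occupied orbital and bring the barrier down. An alkyl azide without strong activation should push the other way, and so should the methyl and ethoxy pair on C1. For the reaction energy, the forecaster reasoned that trading two pi bonds for two sigma bonds should release energy. It thought that losing the oxygen's conjugation with the alkene would trim that release. A ring with both groups on C1 should trim it further.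

So how high is the saddle point? Here the level is ωB97M-V/def2-TZVP//B3LYP-D3(BJ)/def2-SVP in the gas phase, energies are told in electronic energy and a barrier is measured from the separated molecules, save where something else is named. For this saddle point, with its reacting atoms in a ring of five, the calculation gives a 21.4 kcal/mol barrier above the separated molecules, in electronic energy at ωB97M-V/def2-TZVP//B3LYP-D3(BJ)/def2-SVP in the gas phase. The blind forecast of 18.0 kcal/mol for the barrier in electronic energy above the separated molecules at ωB97M-V/def2-TZVP//B3LYP-D3(BJ)/def2-SVP in the gas phase turned out 3.4 kcal/mol too low.

Now the same saddle point in other kinds of energy, beginning from that electronic value. Zero-point energy is the vibrational energy that a molecule keeps even in its lowest vibrational state. With that term included, the saddle point stands at a 22.3 kcal/mol barrier above the separated molecules, in electronic energy with zero-point energy at ωB97M-V/def2-TZVP//B3LYP-D3(BJ)/def2-SVP in the gas phase. Next on the ladder comes a 21.8 kcal/mol barrier above the separated molecules, in enthalpy at ωB97M-V/def2-TZVP//B3LYP-D3(BJ)/def2-SVP in the gas phase. Free energy then gives a 35.0 kcal/mol barrier above the separated molecules, in free energy (harmonic, 1 atm) at ωB97M-V/def2-TZVP//B3LYP-D3(BJ)/def2-SVP in the gas phase. Reworking the low modes leaves a 35.8 kcal/mol barrier above the separated molecules, in free energy (low modes after Grimme, 1 atm) at ωB97M-V/def2-TZVP//B3LYP-D3(BJ)/def2-SVP in the gas phase. Changing the standard state, the harmonic route ends at a 33.1 kcal/mol barrier above the separated molecules, in free energy (harmonic, 1 M) at ωB97M-V/def2-TZVP//B3LYP-D3(BJ)/def2-SVP in the gas phase. The low-mode route ends at a 34.0 kcal/mol barrier above the separated molecules, in free energy (low modes after Grimme, 1 M) at ωB97M-V/def2-TZVP//B3LYP-D3(BJ)/def2-SVP in the gas phase.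

Where does the step lead? The path ends with a reaction energy of -24.9 kcal/mol between the minima at the two ends of the path, in electronic energy at ωB97M-V/def2-TZVP//B3LYP-D3(BJ)/def2-SVP in the gas phase. The geometry method gives a reaction energy of -19.3 kcal/mol between the minima at the two ends of the path, in electronic energy at B3LYP-D3(BJ)/def2-SVP in the gas phase. The two sides also have a reaction energy of -29.2 kcal/mol between the separate, relaxed molecules of the two sides, in electronic energy at ωB97M-V/def2-TZVP//B3LYP-D3(BJ)/def2-SVP in the gas phase. The blind forecast of -24.0 kcal/mol for the reaction energy in electronic energy between the separate, relaxed molecules of the two sides at ωB97M-V/def2-TZVP//B3LYP-D3(BJ)/def2-SVP in the gas phase turned out 5.2 kcal/mol too high.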